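Question: for the step `[CH2:4]=[S+:3][O-:9].CC[C:8]#[C:5]C(=O)OC>>CC[C:8]1=[C:5](C(=O)OC)[CH2:4][S:3][O:9]1`, how high is the barrier and what does the transition state look like?

The forecaster had the drawn structures and the bonds that change in front of it, and no computed number. As drawn, from left to right, this step is a 1,3-dipolar cycloaddition of a sulfine (a thiocarbonyl oxide) to an alkyne. Partner A is `[CH2:4]=[S+:3][O-:9]`, which bears S3, C4 and O9, and partner B is `CC[C:8]#[C:5]C(=O)OC`, which bears C5 and C8. In the first molecule S3 stands between C4 and O9. In the second, the ester group sits on C5 and the ethyl group on C8. Two bonds form, C4-C5 and O9-C8, and they close a ring of five atoms: C4, S3, O9, C8 and C5. C4-S3 drops to a single bond, and the triple bond C5-C8 is drawn as a double bond in the product.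

The forecaster reasoned that the ester group on C5 would polarise the triple bond and leave C8 as the electrophilic carbon. It reasoned that O9, the nucleophilic end of the dipole, should pair with C8. The forecaster expected O9-C8 to be the shorter partial bond at the transition state and C4-C5 the longer one. It argued that a partial carbon-oxygen bond should be intrinsically shorter than a partial carbon-carbon bond. The forecaster judged the sulfine a reactive dipole and the alkyne an activated partner. It expected a strong driving force from trading pi bonds for two sigma bonds and a ring. The transition state should therefore come early on the path, and both new bonds should still be long. The forecaster concluded with an estimate for each of the two lengths and one for the barrier.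

The answer begins at the saddle point, which the calculation locates with a single imaginary frequency of 412i cm-1. Here the path has a single stage. At this point the reacting atoms form a ring of five atoms. The motion across the saddle engages both new bonds: of the stretching of the two forming bonds in the imaginary mode, C4-C5 makes up 68%, and of the stretching of the two forming bonds in the imaginary mode, O9-C8 makes up 32%.

Take the carbon-carbon contact. The optimised structure has C4-C5 measuring 2.23 Å at the transition state. The forecast of 2.35 Å for C4-C5 came out 0.12 Å too long, which counts as a hit.

On the oxygen side, the same structure has O9-C8 measuring 2.17 Å. The forecast of 2.00 Å for O9-C8 came out 0.17 Å too short.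

For comparison, the path ends with C4-C5 measuring 1.51 Å at the product end of the path and O9-C8 measuring 1.34 Å.

How far have the bonds come at the saddle point? Bond orders are Wiberg bond orders in the IAO basis and charges are IAO charges, at B3LYP-D3(BJ)/def2-SVP. The two new contacts carry C4-C5 with a bond order of 0.32 at the transition state and O9-C8 with a bond order of 0.28. The bonds of the reacting framework stand at C4-S3 with a bond order of 1.41, C5-C8 with a bond order of 2.37 and S3-O9 with a bond order of 1.16. C4-C5 has made 32% of its change in bond order, while O9-C8 has made 25% of its change in bond order. The two forming bonds have made 28% of their change in bond order on average. The blind forecast that the transition state would be early holds: this is an early transition state.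

The energies come next. Energies are given in electronic energy with zero-point energy at ωB97X-D/def2-TZVP//B3LYP-D3(BJ)/def2-SVP in the gas phase, unless something else is named, and a barrier is counted from the separated molecules. Across the frontier orbitals of the two partners, the gap from the HOMO of partner A to the LUMO of partner B at B3LYP-D3(BJ)/def2-SVP, 6.2 eV, is larger than the gap from the HOMO of partner B to the LUMO of partner A at B3LYP-D3(BJ)/def2-SVP, 5.1 eV. For the step as a whole, the calculation arrives at a reaction energy in electronic energy with zero-point energy between the separate, relaxed molecules of the two sides at ωB97X-D/def2-TZVP//B3LYP-D3(BJ)/def2-SVP in the gas phase that comes to -53.9 kcal/mol.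

Reaching the saddle point requires both partners to deform, and the electronic distortion energy of partner A at B3LYP-D3(BJ)/def2-SVP in the gas phase, 10.9 kcal/mol, and that of partner B, 10.0 kcal/mol, are about the same. Set against that cost stands an electronic interaction energy of -12.7 kcal/mol between the two distorted partners at the transition state at B3LYP-D3(BJ)/def2-SVP in the gas phase. The 10.9 kcal/mol of electronic energy to distort partner A, the 10.0 kcal/mol of electronic energy to distort partner B and the electronic interaction energy of -12.7 kcal/mol between them add up to the barrier of 8.2 kcal/mol in electronic energy above the separated molecules at B3LYP-D3(BJ)/def2-SVP in the gas phase.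

That leaves the barrier asked for in the question, and the step has to pass a 21.9 kcal/mol barrier in electronic energy with zero-point energy above the separated molecules at ωB97X-D/def2-TZVP//B3LYP-D3(BJ)/def2-SVP in the gas phase. The blind forecast of 16.0 kcal/mol for the barrier in electronic energy with zero-point energy above the separated molecules at ωB97X-D/def2-TZVP//B3LYP-D3(BJ)/def2-SVP in the gas phase came out 5.9 kcal/mol too low.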